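Bonds that change in `CC[C:8](C)=[N+:9]=[N-:3].NC(=O)[CH:1]=[CH2:5]>>CC[C@@:8]1(C)[N:9]=[N:3][CH2:5][C@@H:1]1C(N)=O`: C8-C1 and N3-C5 form, and C8-N9 and C1-C5 drop to single bonds. No bond breaks outright, so nothing leaves: every heavy atom of both molecules ends up in the one product.

Start with the left-hand molecule, a diazo compound. C8 is the diazo carbon and carries a methyl and an ethyl group. It is double-bonded to N9, which bears the formal plus, and N9 is double-bonded to the terminal N3, which bears the formal minus. The other molecule is acrylamide: C1 is the alkene carbon bearing the amide group and C5 is the unsubstituted methylene end.

Now read the pairing off the labels. The diazo carbon C8 goes to the amide-bearing C1, and the terminal N3 goes to the methylene end C5. The product `CC[C@@:8]1(C)[N:9]=[N:3][CH2:5][C@@H:1]1C(N)=O` is a five-membered ring, read round as C8, N9, N3, C5, C1 and back to C8: a pyrazoline, a cyclic azo compound. N9 and N3 stay bonded to each other and carry the double bond of the ring, and both formal charges are gone. C8 is now a quaternary carbon holding methyl, ethyl, N9 and C1. C1 holds the amide group, one hydrogen, C5 and C8. C5 stays a methylene carbon, now between C1 and N3. C8 and C1 are both stereocentres as drawn.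

C8-C1 and N3-C5 form in the same step. At the saddle point the reacting atoms form a ring of five atoms, and the amide carbonyl group is s-trans to the reacting C1-C5 double bond.

No structure was relaxed in a solvent: each number there rests on single points at the gas-phase geometries and is set against the gas phase; energies are electronic, at B3LYP-D3(BJ)/def2-SVP, the barrier counted from the complex of the two partners; 0.5 kcal/mol or less counts as about the same. For this cycloaddition the calculation gives a barrier of 11.5 kcal/mol in the gas phase. Acetonitrile lowers the barrier by 0.1 kcal/mol in the conductor-like model and leaves it unchanged to the tenth of a kcal/mol in SMD: both count as about the same as in the gas phase. N9 and N3 stand next to each other in the ring of the product, with C5 on N3. Toluene lowers the barrier by 0.1 kcal/mol in the conductor-like model and raises it by 0.1 kcal/mol in SMD: both count as about the same as in the gas phase. As drawn, C1 keeps the amide group and C8 keeps its methyl and ethyl groups on both sides of the reaction. Between the two solvents in the conductor-like model the barrier differs by 0.0 kcal/mol, which counts as about the same. By charge is meant the IAO charge. The labelled atoms are the diazo carbon C8, the central nitrogen N9, the terminal nitrogen N3, the amide-bearing alkene carbon C1 and the methylene carbon C5: C8-C1 and N3-C5 form at them, and C8-N9 and C1-C5 drop to single bonds. At the transition state the labelled atoms bear about as much charge, signs aside, as at the reactant end of the path. In every 100 steps computed alike whose labelled atoms bear about as much charge, signs aside, at the transition state, acetonitrile in the conductor-like model lowers the barrier in 48, raises it in 17 and leaves it about the same in 35: this step belongs to the 35 with about the same barrier; in SMD acetonitrile leaves this step's barrier about the same.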